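Begin at the reactant end of the path, before any bond has started to change. What lies in front of you? The reaction as drawn is `CS[C:8]#[CH:2].C[BH:1]C>>CS/[CH:8]=[CH:2]/[B:1](C)C`. As drawn, from left to right, this step is a hydroboration of an alkyne by a free monomeric borane, boron and hydrogen adding to one side over four centres.

Take the two molecules one at a time. On the left stands methyl ethynyl sulfide, an alkyne whose two carbons are joined by the triple bond C2-C8. What does each of those carbons bear? C2 is the terminal carbon and carries one hydrogen of its own. C8 carries a sulfur atom, and that sulfur carries a methyl group, so you have a methylthio group directly on one reacting carbon and right next to the other. The second molecule is dimethylborane. Its boron, B1, carries two methyl groups and the hydrogen H1: you count three bonds at B1 as drawn.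

Which bonds have to change? Follow B1 and H1 across the arrow. In the product B1 is bonded to C2, so C2-B1 forms. The former H1 is bonded to C8, so C8-H1 forms. H1 is no longer bonded to boron, so B1-H1 breaks. Two bonds form and one breaks, all in the same step.

And the bond between the two carbons? C2-C8 is drawn triple on the left and double on the right, and the two carbons stay joined.

Now look at what the reacting atoms bear in the product. C2 carries its own hydrogen and the dimethylboryl group. C8 carries the methylthio group and the former H1. You see boron on the carbon free of sulfur, and the transferred hydrogen on the carbon that bears sulfur. As drawn, the sulfur on C8 and B1 on C2 stand trans across the double bond, and H1 and B1 stand cis. Both methyl groups stay on B1, and the third methyl group stays on sulfur. B1 again has three bonds: to its two methyl carbons and to C2.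

So you have both ends of the path. Where between them does the saddle point lie, and does this step go with its class?

A bond's progress is the share made of its change in Wiberg bond order from end to end of the path; the energies, electronic, in the gas phase, at B3LYP-D3(BJ)/def2-SVP, count from the complex of the two partners. The step has a barrier of 4.9 kcal/mol and a reaction energy of -53.7 kcal/mol. The saddle point in numbers: C2-B1 1.71 Å (bond order 0.64), C8-H1 1.89 Å (bond order 0.13) and B1-H1 1.26 Å (bond order 0.76). There the three forming and breaking bonds have come 30% of their way on the mean; in its class, 92 steps computed alike, the median is 28% and eight of ten lie between 21% and 34%: this step lies inside that span. Cut in two at their median reaction energy, -48.9 kcal/mol, these steps part so: the more downhill half has its saddle points at a median of 26%, the other half at 29%: 3 points apart, the more downhill half the less far along, but step by step the tie is weak (a correlation of +0.27 between reaction energy and progress; under +0.50): in this class the two halves do not part clearly; this step is of the more downhill half. Its class beside two others computed alike, in the order of their median reaction energies; each gives that median and the median of how far the bonds have come at the saddle points: this step's own class, 92 steps: -48.9 kcal/mol, 28%; 237 steps of the kind a four-electron ring opening of a 2H-oxete: -27.4 kcal/mol, 49%; 133 steps of the kind an uncatalysed transfer of two hydrogens from an alcohol to a carbonyl group: +6.0 kcal/mol, 51%. A next step of this step's class has 7 points to allow for around the class's median: eight of ten or more of its steps keep within that.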